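Which bonds are new and which are gone when the two molecules of `O=[C:8]=[CH2:9].FC(F)(F)C=[C:1]=[O:5]>>O=[C:8]1[CH2:9]/[C:1](=C/C(F)(F)F)[O:5]1` join into one? On the left, `[CH2:9]=[C:8]=O` is the unsubstituted ketene: C9 is its methylene end and C8 its central carbon. Its partner `[O:5]=[C:1]=CC(F)(F)F` is a ketene too: C1 is its central carbon, O5 its oxygen, and the carbon next to C1 bears the trifluoromethyl group and one hydrogen. On the right, `O=[C:8]1[CH2:9]/[C:1](=C/C(F)(F)F)[O:5]1` is a single molecule holding every atom of both reactants. As drawn, from left to right, this step is a [2+2] cycloaddition of two ketenes to a 4-alkylidene beta-lactone (the diketene type). Two bonds form, each between the two ketenes. C9-C1 is a new carbon-carbon bond, joining the methylene end of the unsubstituted ketene to the central carbon of its partner. C8-O5 is a new carbon-oxygen bond, joining the central carbon of the unsubstituted ketene to the oxygen of its partner. Neither ketene loses an atom, and no pair of atoms bonded on the left stands unbonded on the right. What is gone is one bond out of each of two double bonds: C9-C8 drops to a single bond, and C1-O5 drops to a single bond. The new four-membered ring consists of C8, C9, C1 and O5, with C8 as the carbonyl carbon of the lactone and O5 as its ring oxygen. The trifluoromethyl group stands on the alkylidene carbon outside the ring, and that carbon is double-bonded to C1. In this class two molecules become one; each reaction energy is the difference between the separate, relaxed molecules of the two sides: what the product side has, less what the reactant side has; everything here is at B3LYP-D3(BJ)/def2-SVP in the gas phase, the geometries and harmonic frequencies too. The electronic reaction energy of this step, -26.1 kcal/mol, becomes -21.0 kcal/mol with zero-point energy: the correction amounts to +5.1 kcal/mol. The correction is a change in zero-point energy, the energy that every vibration keeps even at absolute zero: where two molecules join, part of their translation and rotation turns into new vibrations, which add to the product side's zero-point energy. Leaving the class aside and counting all 22,029 computed steps in which two molecules become one, none larger than 28 non-hydrogen atoms, the corrections centre on a median of +4.5 kcal/mol, with four in five between +3.4 kcal/mol and +5.6 kcal/mol; for a similar step of a class not counted here: add 4.5 kcal/mol to its electronic reaction energy; margin 1.1 kcal/mol. That margin comes from the classes counted, most of them cycloadditions, and holds less often outside them. Counting this class alone, 134 steps give a median correction of +4.1 kcal/mol, four in five between +3.8 kcal/mol and +4.7 kcal/mol; this step lies over that range. On a further step of the class the estimate of the reaction energy with zero-point energy is its electronic reaction energy plus 4.1 kcal/mol, give or take 0.6 kcal/mol, as far as that range reaches from the median; what the margin covers is the correction's spread, not the error of a reaction energy. The coarser rule, worked on this step, gives -21.6 kcal/mol where the calculation has -21.0 kcal/mol: 0.6 kcal/mol apart, inside the coarser rule's margin of 1.1 kcal/mol. The class's rule, worked likewise: -26.1 kcal/mol plus 4.1 kcal/mol gives -22.0 kcal/mol, 1.0 kcal/mol from the computed -21.0 kcal/mol, outside the class's margin of 0.6 kcal/mol; on this step the rule by the count of molecules is the closer of the two.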